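`[NH:1]([C:4]([c:7]1[s:6]ccc1S(=O)(Nc1onc(c1Cl)C)=O)=[O:3])[c:5]1c(C#N)cc(OC)cc1OC`

Take the neighbours of the bond you asked about first. N1 holds H1 and a benzene ring through C5, and the two ring carbons beside C5 carry a cyano group and a methoxy group. C4 holds O3 and C7, and C7 belongs to a thiophene ring with S6 as its sulfur. The ring carbon next to C7 on the other side carries a sulfonamide, which leads out to an isoxazole bearing a chlorine and a methyl group. Here is the whole molecule, and it is the answer to your question about what turns: `[NH:1]([C:4]([c:7]1[s:6]ccc1S(=O)(Nc1onc(c1Cl)C)=O)=[O:3])[c:5]1c(C#N)cc(OC)cc1OC`

What happens here is a rotation about the carbon-nitrogen bond in an N-aryl amide. The drawing leaves several things open, and we can take them in turn. Behind the coordinates and energies stands a neural network potential, OrbMol v2. Which group on N1 faces O3 at each end of the turn? How far do the torsions travel? What happens to C4-N1 and C4-O3 along the way? Does N1 keep its three bonds in one plane? Do the bonds on either side of C4-N1 join the motion? How tall is the barrier, and how do the two ends compare?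

At the start C5 stands on the side of O3, and at the end H1 does. The torsion angle O3-C4-N1-H1 moves from about 160° at the start to 50° at the saddle point and to about 5° at the end. The torsion angle O3-C4-N1-C5 runs from about 0° through -78° at the saddle to about -170°. At the transition state both groups on N1 lean toward O3, one on each face of the carbonyl plane. C4-N1 moves from 1.37 Å at the start to 1.44 Å at the transition state and to 1.36 Å at the end. At the start C4-O3 is 1.22 Å, at the transition state 1.20 Å, at the end 1.22 Å. At the transition state the sum of the three bond angles at N1 comes to about 340°; it is 358° at the start and 360° at the end. OrbMol v2 approximates ωB97M-V/def2-TZVPD. Now look at the neighbouring bonds. A turn about C5-N1 comes with the motion. C4-C7 turns as well on the way. The tilt about C4-C7, counted from flat, goes from about 30° at the start to about 0° at the saddle point and to about 30° at the end. Barriers count from the first minimum, as gas-phase electronic energy. The path from start to end crosses a barrier of 10.5 kcal/mol. One initial conformer underlies the barrier. The end minus the start comes to 0.6 kcal/mol, and the two count as level. Just one of the two paths over the top was computed.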